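`CC(C)=[C:8]=[O:3].CC[C:5](C)=[C:9]=O`

Two bonds form in this reaction, C5-C8 and C9-O3, and in the same step C5-C9 drops to a single bond and C8-O3 drops to a single bond. The whole reaction, with its reacting atoms labelled, is `CC(C)=[C:8]=[O:3].CC[C:5](C)=[C:9]=O>>CC[C@@:5]1(C)[C:8](=C(C)C)[O:3][C:9]1=O`. Two of the labelled atoms come from each molecule. One molecule is dimethylketene, `CC(C)=[C:8]=[O:3]`. Its central carbon is C8, doubly bonded on one side to O3 and on the other to a carbon that carries two methyl groups. The second molecule is ethylmethylketene, `CC[C:5](C)=[C:9]=O`. Its central carbon is C9, which bears an unlabelled oxygen atom, and its terminal carbon is C5, which bears one ethyl group and one methyl group. In dimethylketene the reacting atoms are therefore the central carbon and its oxygen; in ethylmethylketene they are the central carbon and the substituted terminal carbon. The product, `CC[C@:5]1(C)[C:9](=O)[O:3][C:8]1=C(C)C`, contains every atom of both molecules, and no hydrogen atom changes its place. It has a four-membered ring of three carbon atoms and one oxygen atom. Around this ring the atoms run C5, C8, O3, C9 and back to C5. C5 is now a quaternary ring carbon and a stereocentre, drawn with one defined configuration; the ethyl and methyl groups remain on it, and its ring neighbours are C8 and C9. C8 carries, outside the ring, a double bond to the carbon with the two methyl groups from dimethylketene. O3 is the ring oxygen, and it links this alkene carbon to C9. C9 retains its unlabelled oxygen as a carbonyl group outside the ring, which makes the ring a cyclic ester.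

37 reactions that we have computed ourselves make up a card of this reaction's class: each, as drawn, a [2+2] cycloaddition of two ketenes to a 4-alkylidene beta-lactone (the diketene type), each with a path that joins its two ends; all of them pair two disubstituted ketenes. A barrier counts from the separated molecules; all energies are electronic, at ωB97M-V/def2-TZVP//B3LYP-D3(BJ)/def2-SVP in the gas phase. The card's barriers have a median of 16.9 kcal/mol; eight of ten lie between 12.7 kcal/mol and 23.3 kcal/mol. How far such an estimate carries, the members show: left out in turn and given the median of the others, they are missed by 3.6 kcal/mol on the mean; for 38% of them the estimate lies within two kcal/mol. Made without this reaction, the estimate is 16.8 kcal/mol. Computed for this reaction itself, the barrier is 23.4 kcal/mol. Among the card's barriers this one lies at the upper edge of the span that holds eight of ten. The estimate is 6.6 kcal/mol too low; this miss is larger than the card's mean error, 3.6 kcal/mol. At the saddle point, C5-C8 measures 1.76 Å to 2.11 Å in eight of ten of the card's reactions, 1.99 Å by the card's estimate and 1.74 Å in the calculation; C9-O3 measures 2.18 Å to 2.48 Å in eight of ten of the card's reactions, 2.35 Å by the card's estimate and 2.48 Å in the calculation. Judged by how far the bond changes have come, the transition state is early.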